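`C[c:2]1[n:1][n:6][cH:11][n:5][n:4]1.Cl[C:10]#[CH:3]>>C[C@:2]12[N:1]=[N:6][C@H:11]([N:5]=[N:4]1)[CH:3]=[C:10]2Cl`

`C[c:2]1[n:1][n:6][cH:11][n:5][n:4]1.[CH:10]#[CH:3]>>C[C@@:2]12[N:1]=[N:6][C@@H:11]([N:5]=[N:4]1)[CH:3]=[CH:10]2`

The two reactions drawn here belong to one class: read from left to right, each is a Diels-Alder reaction of an azine with an alkyne.

Same in both the chloro member and the hydrogen member: the azine, a six-membered ring of four nitrogens and two carbons, read round as C2, N1, N6, C11, N5, N4. C2 carries a methyl group and C11 a hydrogen. Each member brings an alkyne whose triple bond joins C10 and C3, with a hydrogen on C3. C2-C10 and C11-C3 form, two new bonds. No bond breaks in the drawing. The alkyne bond C10-C3 drops to a double bond. N1-N6 and N4-N5 each rise to a double bond. C2-N1, C2-N4, N6-C11 and N5-C11 each drop to a single bond. The one change between the members is the group on C10: chlorine in the chloro member, hydrogen in the hydrogen member. That group sits directly on a reacting atom, the alkyne carbon that bonds to C2, the ring carbon with the methyl group. Each product is a bicycle with bridgeheads C2 and C11, spanned by three two-atom bridges: N1-N6, N4-N5 and C10-C3. In the chloro member's product the chlorine stays on C10, an alkene carbon next to bridgehead C2.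

One set of geometries, from B3LYP-D3(BJ)/def2-SVP, serves both kinds of energy, and the harmonic frequencies come from there too; gaps of 1.0 kcal/mol or less are left uncalled; the numbers compared are barriers at B3LYP-D3(BJ)/def2-SVP in the gas phase; a barrier means, for both members, the height above the separated molecules; 298.15 K and 1 atm, ideal gas, are the conditions of the free energies; two freely moving molecules have become one body at the saddle point, which trades translation and rotation for vibration, and the free energy counts this trade where the electronic energy does not.

In electronic energy one finds a barrier of 15.7 kcal/mol for the chloro member and of 14.2 kcal/mol for the hydrogen member; the hydrogen member's is the lower by 1.5 kcal/mol.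

For the chloro member the barrier in free energy is 29.3 kcal/mol, for the hydrogen member it is 27.7 kcal/mol; between the two lies a gap of 1.6 kcal/mol, the hydrogen member being the lower.

With the change of the kind of energy the chloro member's barrier moves by +13.6 kcal/mol and the hydrogen member's by +13.5 kcal/mol; the hydrogen member's barrier less the chloro member's makes a gap of -1.5 kcal/mol before the change and of -1.6 kcal/mol after, a move of 0.1 kcal/mol.

Taking the counted pairs of the class together, 100 pairs of 84 reactions, the sizes of the moves have these medians: 13.5 kcal/mol for a barrier, 1.2 kcal/mol for a gap; for eight of ten gaps the move is 1.8 kcal/mol or less; the order that is called in electronic energy, in 46 pairs, stands in free energy in 28, is turned round in 1 and is too close to call in 17; this pair is among those counted.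

Should a further pair of this class come up, the gap in free energy is estimated as the gap in electronic energy, plus or minus 1.8 kcal/mol in eight cases of ten; a single barrier is another matter: its median move, 13.5 kcal/mol, is at least twice the gap's, 1.2 kcal/mol; these numbers are on the change of the kind of energy alone, not on how true the harmonic treatment is.

Worked on this pair: a move of 0.1 kcal/mol, within the allowance of 1.8 kcal/mol; and the order stands: the lower barrier is the hydrogen member's in electronic energy and in free energy.

How often such an estimate holds was counted on some computed cases of the class; for further cases it may hold less often.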